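`[N-:1]=[N+:2]=[O:8].C[C:6](C)=[CH:5]C1CCC1>>C[C:6]1(C)[N:1]=[N:2][O:8][C@@H:5]1C1CCC1`

`[N-:1]=[N+:2]=[O:8].COC[CH:5]=[C:6](C)C>>COC[C@@H:5]1[O:8][N:2]=[N:1][C:6]1(C)C`

As drawn, from left to right, either reaction is a 1,3-dipolar cycloaddition of nitrous oxide to an alkene.

Both reactions start from the same nitrous oxide, a three-atom chain N1, N2, O8 with a formal negative charge on N1 and a formal positive charge on N2. In both, the other partner is an alkene with its double bond between C5 and C6; C6 carries two methyl groups, and C5 carries one hydrogen and one further group. The same two bonds form in the cyclobutyl member and the methoxymethyl member: O8-C5 forms, and N1-C6 forms. As drawn, no bond breaks. C5-C6 drops to a single bond, and O8-N2 drops to a single bond. The one change from member to member is the group on C5, an atom that gains a bond. In the cyclobutyl member that group is a ring of four carbons, joined to C5 through one ring carbon. In the methoxymethyl member it is a methylene carbon on C5 that bears an ether oxygen with a methyl group. Each product is a five-membered ring of C5, C6, N1, N2 and O8, with a double bond between N1 and N2, the two methyl groups on C6 and the varied group on C5.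

Both kinds of energy rest on the geometries computed at B3LYP-D3(BJ)/def2-SVP, and the harmonic frequencies are computed there too; the level B3LYP-D3(BJ)/def2-SVP and the gas phase apply to every barrier here; for either member a barrier is the height above the separated molecules; gaps of 1.0 kcal/mol or less are left uncalled; a free energy here means 298.15 K and an ideal gas at 1 atm for every molecule; at the saddle point the two molecules move as one: of two molecules' translation and rotation only one molecule's is left, and the free energy counts that loss where the electronic energy does not.

For the cyclobutyl member the barrier in electronic energy is 22.5 kcal/mol, for the methoxymethyl member it is 23.5 kcal/mol: the two lie 1.0 kcal/mol apart, too close to call.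

In free energy, the cyclobutyl member has a barrier of 34.8 kcal/mol and the methoxymethyl member one of 36.1 kcal/mol; the cyclobutyl member's is the lower by 1.3 kcal/mol.

The cyclobutyl member's barrier moves by +12.3 kcal/mol from electronic energy to free energy, the methoxymethyl member's by +12.6 kcal/mol: the gap (the methoxymethyl member's barrier less the cyclobutyl member's) goes from +1.0 kcal/mol to +1.3 kcal/mol and so moves by 0.3 kcal/mol.

Taking the counted pairs of the class together, 214 pairs of 201 reactions, the same change of the kind of energy moves a barrier by 12.1 kcal/mol in the median and a pair's gap by 0.3 kcal/mol, sizes without sign; eight of ten gaps move by 0.7 kcal/mol or less; 120 of the pairs have a gap that is called in electronic energy: in free energy the order is kept in 103 of these, turned round in none and too close to call in 17; this pair is among those counted.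

Where a further pair of the class comes in, the gap in free energy is usually found within 0.7 kcal/mol of the gap in electronic energy; a barrier by itself moves by 12.1 kcal/mol in the median, at least twice as far as a gap (0.3 kcal/mol); none of these numbers says how accurate the harmonic treatment is.

The gap of this pair moves by 0.3 kcal/mol, which lies within the 0.7 kcal/mol that covers eight cases of ten; too close to call in electronic energy, the pair's order is called in free energy: the cyclobutyl member has the lower barrier.

How often such an estimate holds was counted on some computed cases of the class; for further cases it may hold less often.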